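In `C[c:9]1[n:2][n:4](-c2cccc(Cl)c2)[c:6](=O)[o:8]1>>C[C:9]#[N+:2][N-:4]c1cccc(Cl)c1.O=[C:6]=[O:8]` two bonds have to be broken, C9-O8 and N4-C6, and the drawn structures contain no new bond between atoms that were previously unconnected. As drawn, from left to right, this step is a loss of carbon dioxide from a 1,3,4-oxadiazol-2(3H)-one to a nitrile imine. The reactant is built on a five-membered ring of two carbon atoms, two nitrogen atoms and one oxygen atom. Read around this ring, the atoms run C9, N2, N4, C6, O8, with O8 joined back to C9. C9 carries a methyl group. N2 carries no substituent and is bonded to its ring neighbours C9 and N4 alone. N4 carries a chlorophenyl group, with the chlorine meta to the phenyl carbon bonded to N4. C6 carries an exocyclic carbonyl oxygen, and O8 carries no substituent. The reacting atoms bear no hydrogen, and the reactant has no formal charges as drawn.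

When C9-O8 and N4-C6 break, the ring opens into two separate molecules. C6 stays bonded to O8 and to the carbonyl oxygen, and this fragment is carbon dioxide. C6-O8 rises to a double bond, and C6 then has a double bond to each of its two oxygen atoms. The other fragment is the nitrile imine, which keeps the chain of C9, N2 and N4. Its C9-N2 link is drawn as a triple bond. The structure of this product places a positive formal charge on N2 and a negative formal charge on N4. The methyl group remains on C9, and the chlorophenyl group remains on N4. C9 is therefore the carbon end of the nitrile imine, and N4 is its nitrogen end. Every atom of the reactant appears in one of these two products.

Counted from the minimum at the reactant end of the path, the energies are electronic, at B3LYP-D3(BJ)/def2-SVP in the gas phase; how far a bond has come is measured by the share made of its change in Wiberg bond order from end to end of the path. 53.8 kcal/mol is the barrier, +37.5 kcal/mol the reaction energy. At the saddle point C9-O8 measures 2.28 Å (bond order 0.15) and N4-C6 measures 1.77 Å (bond order 0.52). There the two breaking bonds have come 70% of their way on the mean; in its class, 44 steps computed alike, the median is 70% and eight of ten lie between 68% and 70%: this step lies at the upper edge of that span, within a point of its end. Halved at the median of their reaction energies, +37.1 kcal/mol, these steps show a median of 70% at the saddle points of the less uphill half and of 70% in the other half: within a point of each other: in this class the two halves do not part; this step is of the more uphill half. Three classes computed alike, in the order of their median reaction energies, each with that median and with the median of how far the bonds have come at its saddle points: 168 steps of the kind a 1,3-dipolar cycloaddition of a nitrile ylide to an alkene: -61.8 kcal/mol, 23%; 195 steps of the kind a rearrangement of an isocyanide to a nitrile: -19.3 kcal/mol, 61%; this step's own class, 44 steps: +37.1 kcal/mol, 70%. Of every 100 steps of this step's class 98 have the bond in C9-O8's place further along at the saddle point, 0 the one in N4-C6's place, and in 2 the two are level or no call can be made; in this step C9-O8 is the further along. A next step of this step's class has 2 points to allow for around the class's median: eight of ten or more of its steps keep within that. At the more reliable ωB97M-V/def2-TZVP the median reaction energy for the 1,3-dipolar cycloaddition of a nitrile ylide to an alkene would be about -70 kcal/mol in place of -61.8 kcal/mol.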